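Start with the dienes as drawn. In `CC(=O)/[CH:4]=[CH:6]/[CH:7]=[CH2:3]` an acetyl group sits on C4, the end carbon of the four-carbon chain, and in `CS/[CH:4]=[CH:6]/[CH:7]=[CH2:3]` a methylthio group sits on that same carbon. C3, the other end of the chain, is a plain methylene in both. The partner is the same aldehyde each time, `Fc1cccc([CH:9]=[O:5])c1`, with a fluorophenyl ring on C9 and O5 as its carbonyl oxygen. The acetyl member as drawn runs `CC(=O)/[CH:4]=[CH:6]/[CH:7]=[CH2:3].Fc1cccc([CH:9]=[O:5])c1>>CC(=O)[C@H:4]1[CH:6]=[CH:7][CH2:3][C@H:9](c2cccc(F)c2)[O:5]1`. C3-C9 forms and C4-O5 forms. C7-C6 rises to a double bond, while C3-C7, C6-C4 and C9-O5 each drop to a single bond. The one change in the structure therefore stands directly on an atom that gains a bond.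

From the structures one would expect electron density to flow from the diene into the aldehyde carbonyl. The forecaster reasoned that the sulfur lone pairs would push up the occupied orbitals of the diene and would steady positive character at C4. The forecaster thought that the acetyl group would pull density out of the diene and make C4 a poor place for positive charge. It concluded that the acetyl diene would be a mismatch for the aldehyde. The forecaster expected the methylthio member to have the lower barrier, and it guessed a figure for the gap.

Here the level is ωB97M-V/def2-TZVP//B3LYP-D3(BJ)/def2-SVP in the gas phase, energies are told in electronic energy and a barrier is measured from the separated molecules, save where something else is named. The members are compared by their exo transition states, and the endo ones are left out. The blind forecast that the methylthio member would have the lower barrier holds: the barrier in electronic energy above the separated molecules at ωB97M-V/def2-TZVP//B3LYP-D3(BJ)/def2-SVP in the gas phase for the acetyl member, 27.1 kcal/mol, is higher than that for the methylthio member, 22.1 kcal/mol. Set side by side, the barrier in electronic energy above the separated molecules at ωB97M-V/def2-TZVP//B3LYP-D3(BJ)/def2-SVP in the gas phase of the acetyl member lies 5.0 kcal/mol above that of the methylthio member. For the size of that gap, the blind forecast of 8.0 kcal/mol for the gap by which the methylthio member would lie below the other, both barriers taken in electronic energy above the separated molecules at ωB97M-V/def2-TZVP//B3LYP-D3(BJ)/def2-SVP in the gas phase, came out 3.0 kcal/mol too large. Beside these two figures stands a second pair: the barrier in electronic energy above the separated molecules at B3LYP-D3(BJ)/def2-SVP in the gas phase for the acetyl member, 22.6 kcal/mol, is higher than that for the methylthio member, 17.9 kcal/mol.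

Now to the transition state of each member, taking the bonds one at a time. The changed group stands on C4. The bond to look at is C4-O5, the one that closes onto that carbon. In the optimised structures, C4-O5 at the transition state of the acetyl member, 1.99 Å, is shorter than that bond at the transition state of the methylthio member, 2.07 Å. At the other end of the diene, the bond to look at is C3-C9. There, C3-C9 at the transition state of the methylthio member, 1.99 Å, is shorter than that bond at the transition state of the acetyl member, 2.03 Å.

The bond orders are of Wiberg's kind, in the IAO basis, at B3LYP-D3(BJ)/def2-SVP. How far have the two forming bonds come? The mean share of their change in bond order that the two forming bonds have made at the transition state of the methylthio member, 42%, and that at the transition state of the acetyl member, 45%, are about the same. Within the methylthio member, at the transition state of the methylthio member, C4-O5 is less advanced than C3-C9. How evenly do they change? The synchronicity at the transition state of the acetyl member, 0.88, is larger than that at the transition state of the methylthio member, 0.76. Along the path, the transition state is central in both members.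

The step ends at `CC(=O)[C@H]1C=CC[C@H](c2cccc(F)c2)O1` for the acetyl member and at `CS[C@H]1C=CC[C@H](c2cccc(F)c2)O1` for the methylthio member. For these two products, the reaction energy in electronic energy between the separate, relaxed molecules of the two sides at ωB97M-V/def2-TZVP//B3LYP-D3(BJ)/def2-SVP in the gas phase for the acetyl member, -22.4 kcal/mol, is higher than that for the methylthio member, -27.4 kcal/mol.

Does the barrier in this pair go along with the C4-O5 distance at the transition state?

In this pair the lower barrier in electronic energy above the separated molecules at ωB97M-V/def2-TZVP//B3LYP-D3(BJ)/def2-SVP in the gas phase goes with the longer C4-O5 distance at the transition state.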